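`[OH+]=C([CH:8]=[CH2:6])[C:9](Cl)=[CH2:4]`

The bonds to be made and broken lie among C4, C6, C8 and C9 of this reaction as drawn: `[OH+]=C([CH:8]=[CH2:6])[C:9](Cl)=[CH2:4]>>OC1=[C:9](Cl)[CH2:4][CH2:6][CH+:8]1`. As drawn, from left to right, this step is a Nazarov cyclisation.

The reactant `[CH2:6]=[CH:8]C(=[OH+])[C:9](=[CH2:4])Cl` is a protonated ketone, a cation whose formal positive charge stands on the oxygen. The carbon bonded to that oxygen carries no label, and it has three neighbours: the oxygen with its hydrogen, C8 and C9. Each of the two carbon neighbours opens a double bond of its own: C8 is doubly bonded to C6, and C9 is doubly bonded to C4. C4 and C6 are methylene ends, each with two hydrogens and one carbon neighbour in the reactant. The two arms differ at one position. C9 bears a chlorine atom, and C8 bears a hydrogen atom. The chlorine therefore sits directly next to the methylene end C4, while C6 has a hydrogen-bearing carbon as its neighbour.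

One bond forms in this step: C6-C4 closes between the two methylene ends. C6-C8 drops to a single bond, and C9-C4 drops to a single bond. Both of these pairs of atoms stay joined in the product, so the one new connection is what closes the ring.

The product `OC1=[C:9](Cl)[CH2:4][CH2:6][CH+:8]1` is a five-membered carbon ring. Going round it, the atoms are the hydroxyl-bearing carbon, C9, C4, C6 and C8, and C8 is bonded back to the hydroxyl-bearing carbon. C4 and C6 are now ring methylene groups with two hydrogens each. As drawn, the remaining ring double bond joins the hydroxyl-bearing carbon to C9, which still bears its chlorine atom. The oxygen is a neutral hydroxyl group on a single carbon-oxygen bond, and the formal positive charge stands on C8, which still bears its one hydrogen.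

How far has C6-C4 come at the saddle point, and where does that place this step within its class?

A bond's progress is the share made of its change in Wiberg bond order from end to end of the path; the energies, electronic, in the gas phase, at B3LYP-D3(BJ)/def2-SVP, count from the minimum at the reactant end of the path. The step has a barrier of 13.4 kcal/mol and a reaction energy of -16.7 kcal/mol. At the saddle point C6-C4 measures 2.21 Å (bond order 0.38). The forming bond has come 36% of its way at the saddle point; the 34 steps of its class computed alike show a median of 45%, eight of ten between 36% and 51%: this step lies at the lower edge of that span. Up to a reaction energy of -2.8 kcal/mol, their median, these steps make up the half with the lower reaction energies, with saddle points at a median of 38%; the other half at 48%: in this class the bonds have come less far at the saddle points of the steps with the lower reaction energies; this step is of the half with the lower reaction energies. Its class beside two others computed alike, in the order of their median reaction energies; each gives that median and the median of how far the bonds have come at the saddle points: 145 steps of the kind a 1,3-dipolar cycloaddition of an azide to an alkyne: -66.6 kcal/mol, 22%; 94 steps of the kind a six-electron ring closure of a dienylketene to a cyclohexa-2,4-dienone: -28.2 kcal/mol, 28%; this step's own class, 34 steps: -2.8 kcal/mol, 45%.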